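Right, eyes on the two partners, and start with what hangs on the atoms that will react. In `Br[C:5]#[N+:2][O-:1]` a bromine atom sits on C5, and C5 is triple-bonded to N2, which is joined to O1. In `CC(C)OC(=O)[CH:7]=[CH2:9]` an isopropyl ester group sits on C7, and C7 is double-bonded to C9, a bare methylene end. Those two partners give `CC(C)OC(=O)[C@@H:7]1[O:1][N:2]=[C:5](Br)[CH2:9]1`.

What do you see in that product? You see a five-membered ring, built from O1, N2, C5, C9 and C7. Where did it come from? The chain O1, N2, C5 has two ends, O1 and C5, and the alkene has two ends, C7 and C9, so a ring closes when each end of the chain finds an end of the alkene. Which end finds which? Read it off the drawing: the carbon with the bromine is now joined to the methylene end, and the oxygen is now joined to the carbon with the ester group. That takes two new bonds: C5-C9 forms and O1-C7 forms.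

And the old multiple bonds? C5-N2 drops to a double bond, and C9-C7 drops to a single bond. Does anything leave, or does a hydrogen move? No: every atom of both partners stands in the product, C7 keeps its hydrogen and C9 keeps its two. All of this belongs to one reaction step with one saddle point. At that saddle point the reacting atoms form a ring of five atoms, and the ester carbonyl group is s-cis to the reacting C9-C7 double bond.

So how high is the barrier of this step?

Energies are electronic, at B3LYP-D3(BJ)/def2-SVP; the barrier is counted from the complex of the two partners; each number in a solvent rests on single points at the gas-phase geometries and is set against the gas phase; 0.5 kcal/mol or less counts as about the same. For this step the calculation finds a barrier of 9.8 kcal/mol in the gas phase. Acetonitrile lowers the barrier by 0.5 kcal/mol in the conductor-like model and lowers it by 1.4 kcal/mol in SMD: the first counts as about the same as in the gas phase. The bromine on C5 and the ester group on C7 stay attached to those carbons from one side of the arrow to the other. Toluene lowers the barrier by 0.3 kcal/mol in the conductor-like model and lowers it by 0.9 kcal/mol in SMD: the first counts as about the same as in the gas phase. Acetonitrile and toluene leave the barrier about where the other does, 0.2 kcal/mol apart, both in the conductor-like model. By charge is meant the IAO charge. The labelled atoms are O1, N2 and C5 of the bromine-bearing partner and C7 and C9 of the ester-bearing partner, and at them C5-C9 forms, O1-C7 forms, C5-N2 drops to a double bond and C9-C7 drops to a single bond. Signs aside, the labelled atoms bear 0.20 e less charge at the transition state than at the reactant end of the path. In every 100 steps computed alike whose labelled atoms bear over 0.10 e less charge, signs aside, at the transition state, acetonitrile in the conductor-like model lowers the barrier in 31, raises it in 33 and leaves it about the same in 36: this step belongs to the 36 with about the same barrier; in SMD acetonitrile lowers this step's barrier.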